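Start with me at the reactant end of the path, where every bond is still as drawn on the left. Here is the reaction: `CC(=O)[N-:1]/[N+:2](C)=[N:7]/C(F)(F)F.C[CH:6]=[CH2:5]>>CC(=O)[N:1]1[N:2](C)[N:7](C(F)(F)F)[C@@H:6](C)[CH2:5]1`. Take the left-hand molecule, `CC(=O)[N-:1]/[N+:2](C)=[N:7]/C(F)(F)F`, and read along its chain of three nitrogens. N1 carries the acetyl group and a formal negative charge. N2, in the middle, carries a methyl group and a formal positive charge. N7 is double-bonded to N2 and bears the trifluoromethyl group. Now the second molecule, `[CH2:5]=[CH:6]C`: C6 bears a methyl group, C5 is the methylene end, and a double bond joins the two. As drawn, from left to right, this step is a 1,3-dipolar cycloaddition of an azimine to an alkene.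

Turn to the right-hand side, `CC(=O)[N:1]1[CH2:5][C@H:6](C)[N:7](C(F)(F)F)[N:2]1C`, and you can work out from the drawing what has to change. The new bonds are N7-C6 and N1-C5. Count around N1, N2, N7, C6 and C5 and you find a ring of five atoms. In that drawn ring, N7-N2 drops to a single bond, C6-C5 drops to a single bond, and the formal charges on N1 and N2 are gone.

You need two conventions for the walk along the path. What follows is electronic energy at B3LYP-D3(BJ)/def2-SVP in the gas phase wherever nothing else is named, with each barrier counted from the complex of the two partners. By bond order is meant the Wiberg bond order in the IAO basis.

Now keep your eye on the distance from N7 to C6 and the distance from N1 to C5. At 24% of the stretch of the path in which the bonds change the electronic energy at B3LYP-D3(BJ)/def2-SVP in the gas phase is 6.8 kcal/mol above the complex of the two partners, with N7-C6 at 2.51 Å (bond order 0.11), N1-C5 at 2.47 Å (0.12).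

Where does the transition state lie? The transition state comes at 52% of the stretch of the path in which the bonds change. The reacting atoms there form a ring of five atoms, and the arrangement is exo, with the methyl group as the reference. How high does it stand? The calculation finds a 10.8 kcal/mol barrier in electronic energy above the complex of the two partners at B3LYP-D3(BJ)/def2-SVP in the gas phase. Beside it stands a 16.1 kcal/mol barrier in electronic energy above the complex of the two partners at ωB97M-V/def2-TZVP//B3LYP-D3(BJ)/def2-SVP in the gas phase. How far along is that transition state by bond order? The two forming bonds have made 36% of their change in bond order at the transition state, on average: by that measure (under 40% early, over 60% late) it is early; where it lies on the way, in per cent of the stretch, is another measure. The path runs in one stage.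

Now go on to the other side of the transition state, and look again at C6 and C5 with their new partners N7 and N1. At 100% of the stretch of the path in which the bonds change the electronic energy at B3LYP-D3(BJ)/def2-SVP in the gas phase is 25.1 kcal/mol below the complex of the two partners, with N7-C6 at 1.61 Å (bond order 0.89), N1-C5 at 1.53 Å (0.94). The point at 100% of that stretch is not the path's end: its energy stands 9.8 kcal/mol above the minimum at the product end of the path. For the step as a whole, the calculation gives a reaction energy of -34.9 kcal/mol in electronic energy between the minima at the two ends of the path at B3LYP-D3(BJ)/def2-SVP in the gas phase.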